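`FC(F)[C:1]#[N+:5][S-:6].C[C:4](C)=[CH:8]c1ccoc1`

Let us begin with what is on the board. The dipole is a chain of three atoms, C1, N5 and S6, drawn as `FC(F)[C:1]#[N+:5][S-:6]` in one member and as `C[C:1]#[N+:5][S-:6]` in the other. The alkene is the same in both, `C[C:4](C)=[CH:8]c1ccoc1`: C4 bears two methyl groups, and C8 bears a hydrogen and the furan ring. Two bonds form, C1-C8 and S6-C4, and a ring closes through C1, N5, S6, C4 and C8. With its labels, the reaction of the first member reads `FC(F)[C:1]#[N+:5][S-:6].C[C:4](C)=[CH:8]c1ccoc1>>C[C:4]1(C)[S:6][N:5]=[C:1](C(F)F)[C@H:8]1c1ccoc1`. The one change is the group on C1: a difluoromethyl group in one member, a methyl group in the other. That group sits directly on an atom that gains a bond, and everything else on the board stays as drawn.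

What should that change do? The forecaster reasoned that the filled orbital of the alkene would donate into the empty orbital of the dipole. It reasoned that the difluoromethyl group would pull on the dipole by induction and would lower that empty orbital. The methyl group would do the opposite and would weaken the interaction. The forecaster expected the difluoromethyl member to have the lower barrier, and it guessed the size of the gap.

The level is ωB97M-V/def2-TZVP//B3LYP-D3(BJ)/def2-SVP in the gas phase and the energies are given in electronic energy, unless something else is named; a barrier is counted from the separated molecules. On the order of the two members, the blind forecast that the difluoromethyl member would have the lower barrier holds: the barrier in electronic energy above the separated molecules at ωB97M-V/def2-TZVP//B3LYP-D3(BJ)/def2-SVP in the gas phase for the methyl member, 10.8 kcal/mol, is higher than that for the difluoromethyl member, 7.4 kcal/mol. The blind forecast of 2.0 kcal/mol for the gap by which the difluoromethyl member would lie below the other, both barriers taken in electronic energy above the separated molecules at ωB97M-V/def2-TZVP//B3LYP-D3(BJ)/def2-SVP in the gas phase, came out 1.4 kcal/mol too small, which counts as a hit. The barrier in electronic energy above the separated molecules at ωB97M-V/def2-TZVP//B3LYP-D3(BJ)/def2-SVP in the gas phase of the methyl member lies 3.4 kcal/mol above that of the difluoromethyl member. For the same two members, the barrier in electronic energy above the separated molecules at B3LYP-D3(BJ)/def2-SVP in the gas phase for the difluoromethyl member, 2.2 kcal/mol, is lower than that for the methyl member, 6.6 kcal/mol.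

Now we go to the two transition states and keep them side by side on the board. In what comes next, by bond order is meant the Wiberg bond order in the IAO basis, by charge the IAO charge, at B3LYP-D3(BJ)/def2-SVP. The transition state is early in both members. The group stands on C1. The bonds to ask about are C1-C8, then S6-C4, and with them the alkene carbons C8 and C4. The two members are about the same in the share of its change in bond order that C1-C8 has made, the share of its change in bond order that S6-C4 has made, the charge on C8 and the charge on C4, all at the transition state.

Where does the step end for each member? The reaction energy in electronic energy between the separate, relaxed molecules of the two sides at ωB97M-V/def2-TZVP//B3LYP-D3(BJ)/def2-SVP in the gas phase for the methyl member, -49.3 kcal/mol, is higher than that for the difluoromethyl member, -59.7 kcal/mol.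

That leaves the two ends of the dipole. At the carbon that bears the group, the charge on C1 at the transition state of the methyl member, 0.14 e, is more positive than that at the transition state of the difluoromethyl member, 0.07 e. At the sulfur end of the chain, the charge on S6 at the transition state of the difluoromethyl member, 0.01 e, is more positive than that at the transition state of the methyl member, -0.05 e.

Does the charge on S6 go along with the barrier in this pair?

In this pair the lower barrier in electronic energy above the separated molecules at ωB97M-V/def2-TZVP//B3LYP-D3(BJ)/def2-SVP in the gas phase goes with the more positive charge on S6 at the transition state.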